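`[CH:2]#[N+:3][O-:5].CC(=O)[C:8]1=[CH:6]CCCC1`

Let us draw the ring in which everything happens: C2, N3 and O5 from one partner, C6 and C8 from the other, five reacting atoms closing on themselves. The three-atom partner is `[CH:2]#[N+:3][O-:5]`, with its carbon end C2 carrying a hydrogen, its nitrogen N3 carrying the formal positive charge and its oxygen O5 the negative one. The other partner is `CC(=O)[C:8]1=[CH:6]CCCC1`, a six-membered carbocycle with an acetyl group on C8 and a hydrogen on C6. At the saddle point, the acetyl carbonyl group is s-cis to the reacting double bond C6-C8.

What has to happen is plain from the product, `CC(=O)[C@@:8]12CCCC[C@@H:6]1[CH:2]=[N:3][O:5]2`. C2-C6 forms and O5-C8 forms. The triple bond drawn for C2-N3 drops to a double bond, and the double bond C6-C8 drops to a single bond. The acetyl-bearing carbon C8 ends up bonded to oxygen, and C6 ends up bonded to carbon, so the product has two rings sharing the edge between C6 and C8.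

We write our questions on the side of the board. Where on the path does the transition state lie? How high is it? Do the two new bonds close as a pair, or one after the other?

Two conventions, so that we read the figures the same way. For energies, unless something else is named, an energy here is an electronic energy at B3LYP-D3(BJ)/def2-SVP in the gas phase, and a barrier is counted from the complex of the two partners. For the bonds, by bond order is meant the Wiberg bond order in the IAO basis.

Now we walk along the path from the reactant end, and we stop at the top of the energy profile to look at the two gaps across the ring, carbon to carbon on one side and oxygen to carbon on the other. In the calculation, 25% into the stretch of the path in which the bonds change, the electronic energy at B3LYP-D3(BJ)/def2-SVP in the gas phase stands at 15.2 kcal/mol above the complex of the two partners; C2-C6 is 2.14 Å long (bond order 0.32), O5-C8 is 2.47 Å long (0.15).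

That answers how high, so let us set it down properly. The climb comes out as a 15.2 kcal/mol barrier in electronic energy above the complex of the two partners at B3LYP-D3(BJ)/def2-SVP in the gas phase. On the same geometries, the second method returns an 18.7 kcal/mol barrier in electronic energy above the complex of the two partners at ωB97M-V/def2-TZVP//B3LYP-D3(BJ)/def2-SVP in the gas phase.

As for where, the transition state comes at 26% of the stretch of the path in which the bonds change.

We go on past the top and keep our eyes on the same two contacts, asking what each end of the three-atom partner has made of its neighbour by then. At our next stop, 48% into the stretch of the path in which the bonds change, the electronic energy at B3LYP-D3(BJ)/def2-SVP in the gas phase stands at 6.9 kcal/mol above the complex of the two partners; C2-C6 is 1.79 Å long (bond order 0.72), O5-C8 is 2.30 Å long (0.35).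

That leaves the question of sequence between the carbon end and the oxygen end, and the computed path settles it: along the path O5-C8 lags behind C2-C6.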